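The reactant `C[O:3][C:9](=[O:6])[C:2](N)=[C:7]=[NH:8]` carries a methyl ester group and an amino group on one carbon, C2. With labels it is `C[O:3][C:9](=[O:6])[C:2](N)=[C:7]=[NH:8]`. C2 is also the end of a cumulated chain that runs through C7 to N8, and N8 bears a hydrogen. The ester carbon C9 holds the carbonyl oxygen O6 and the methoxy oxygen O3. C9 and C7 are both bonded to C2.

Which bonds must change to reach `[H]/[N:8]=[C:7](\[O:3]C)[C:2](N)=[C:9]=[O:6]`? O3-C7 forms and C9-O3 breaks. The methoxy group moves from one neighbour of C2 to the other. In the product C9 stands in a cumulated chain between C2 and O6, and C7 carries both O3 and N8. The atoms O3, C9, C2 and C7 make a ring of four atoms at the transition state.

What would one expect from the structures alone? The forecaster reasoned that C7 should take up an oxygen readily, and that the amino group on C2 would help N8 accept the electron density, though the latter is probably mistaken, since an amino group is a π donor. It thought that releasing the methoxy group from the ester would be the harder part. O3-C7 was therefore expected to change before C9-O3. The forecaster pictured the transition state as central. A four-membered arrangement with a migrating oxygen was expected to cost a good deal of energy, and the forecaster guessed its barrier on that ground. The forecaster argued that an intermediate should be absent, so that the path would run in one stage.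

Two conventions come before the numbers. For the energies, unless something else is named, an energy here is an electronic energy at B3LYP-D3(BJ)/def2-SVP in the gas phase, and a barrier is counted from the minimum at the reactant end of the path. For the bonds, by bond order is meant the Wiberg bond order in the IAO basis.

Where do the two oxygen-carbon contacts stand at the reactant end of the stretch? The calculation gives a clear view of the methoxy oxygen there: 1% into the stretch of the path in which the bonds change, the electronic energy at B3LYP-D3(BJ)/def2-SVP in the gas phase stands at 9.6 kcal/mol above the minimum at the reactant end of the path; O3-C7 is 2.48 Å long (bond order 0.03), C9-O3 is 1.38 Å long (0.96).

How high is the top of the path? The calculation gives a barrier of 32.0 kcal/mol in electronic energy above the minimum at the reactant end of the path at B3LYP-D3(BJ)/def2-SVP in the gas phase. On the same geometries it also gives a barrier of 33.0 kcal/mol in electronic energy above the minimum at the reactant end of the path at ωB97M-V/def2-TZVP//B3LYP-D3(BJ)/def2-SVP in the gas phase. On the height, the blind forecast of 36.0 kcal/mol for the barrier in electronic energy above the minimum at the reactant end of the path at B3LYP-D3(BJ)/def2-SVP in the gas phase came out 4.0 kcal/mol too high.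

Where on the path does that top lie? According to the calculation, the transition state lies at 47% of the stretch of the path in which the bonds change. On its position, the blind forecast that the transition state would be central holds: judged by how far the bond changes have come, the transition state is central.

What about the sequence of the two bonds to O3? The calculation finds that O3-C7 is half changed at 48% of the stretch of the path in which the bonds change, and that C9-O3 is half changed at 49% of that stretch. On the sequence, the blind forecast that O3-C7 would change before C9-O3 along the path stays open: the calculation does not settle it.

Does anything interrupt the path between its ends? On its course, the forecast that the path would run in one stage holds: along the path the bonds change in one stage.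

The thing left to look at is the methoxy oxygen at the product end of the stretch, where the calculation shows its two contacts again: 100% into the stretch of the path in which the bonds change, the electronic energy at B3LYP-D3(BJ)/def2-SVP in the gas phase stands at 15.8 kcal/mol above the minimum at the reactant end of the path; O3-C7 is 1.40 Å long (bond order 0.94), C9-O3 is 2.41 Å long (0.05).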